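Put these two lines on your page: `[H]/N=C/[CH:8]=[O:1].C[CH:4]=[O:10]>>[H]/N=C/[CH:8]1[O:1][CH:4](C)[O:10]1` and `C/[CH:7]=[CH:2]\[N:9]=[CH:5]\C>>C[CH:7]1[CH:2]=[N:9][CH:5]1C`. We call them the first reaction and the second reaction, in the order of the drawings, and you will follow each from its structures to its barrier.

Turn to the first reaction. What goes in? Two molecules, `[H]/N=C/[CH:8]=[O:1]` and `C[CH:4]=[O:10]`. Each of them is an aldehyde. In one, the carbonyl carbon C8 carries its oxygen O1, a hydrogen and an imine group, that is, a carbon doubly bonded to a nitrogen which holds a hydrogen. In the other, the carbonyl carbon C4 carries its oxygen O10, a hydrogen and a methyl group. Which bonds change? Read them off the product, `[H]/N=C/[CH:8]1[O:1][CH:4](C)[O:10]1`. The oxygen of each carbonyl group goes to the carbon of the other: C8-O10 forms and C4-O1 forms. The two carbonyl groups give up their double bonds: C8-O1 drops to a single bond, and C4-O10 drops to a single bond. Two bonds form, and you will find none that breaks. What is there at the end that was not there at the start? A ring of four atoms, carbon and oxygen in turn, held by single bonds alone. The imine group and the methyl group hang on the ring carbons, drawn just as they were at the start. At the transition state the reacting atoms form a ring of four atoms.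

How high does the saddle point lie? You need the conventions in front of any energy. The first reaction's barriers are counted from the separated molecules, the second's from the minimum at the reactant end of the path; all stand at ωB97M-V/def2-TZVP on geometries from B3LYP-D3(BJ)/def2-SVP in the gas phase. Temperature 298.15 K; zero-point and thermal terms from the frequencies at B3LYP-D3(BJ)/def2-SVP. The barrier of the first reaction, kind by kind, in kcal/mol: 38.3 (electronic energy), 40.1 (with zero-point energy), 39.3 (enthalpy), 52.0 (free energy, harmonic, 1 atm), 50.3 (free energy, low modes after Grimme, 1 M).

Now the second reaction. What goes in here? One molecule, `C/[CH:7]=[CH:2]\[N:9]=[CH:5]\C`. Its backbone runs C7, C2, N9, C5, with a methyl group on each end atom. C7 is doubly bonded to C2, C2 is singly bonded to N9, and N9 is doubly bonded to C5. You have an alkene and an imine joined through the nitrogen. Which bonds change? The ends of the backbone meet: C5-C7 forms. Then the double bonds shift: C2-C7 drops to a single bond, C2-N9 rises to a double bond, C5-N9 drops to a single bond. One bond forms and none breaks. The product is `C[CH:7]1[CH:2]=[N:9][CH:5]1C`. What is new in it? A ring of four atoms, three carbons and one nitrogen, with one double bond inside it and a methyl group on each of two neighbouring ring carbons. At the transition state the reacting atoms again form a ring of four atoms.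

The second reaction's barrier in kcal/mol: electronic energy 43.1; with zero-point energy 42.3; enthalpy 41.8; free energy (harmonic, 1 atm) 42.7; free energy (low modes after Grimme, 1 M) 43.0.

Set the two drawings side by side. Where are they alike? Both end in a single product with a ring of four atoms, both pass a saddle point where the reacting atoms form a ring of four atoms, and in both every atom of the start is still there at the end. Where do they part? One ring is closed by two new bonds between carbon and oxygen, the other by one new bond between two carbons. One ring holds two oxygens and single bonds alone, the other holds a nitrogen and keeps a double bond. The imine group of the one stays outside the ring, while the imine of the other is built into it. You see that the two differ in many things at once.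

On what goes in, the first reaction starts from two molecules, the second reaction from one; in neither is a hydrogen among the atoms whose bonds form or break. What does the zero-point energy do to each barrier? In the calculation, adding zero-point energy moves the second reaction's barrier by -0.8 kcal/mol and the first reaction's by +1.8 kcal/mol: the second reaction's step is the lower by 2.6 kcal/mol. Which step along the five kinds of energy is the largest? The largest single step in size is the same in both reactions, the entropy term: +12.7 kcal/mol in the first, +0.9 kcal/mol in the second. Look at that step by itself: going from enthalpy to free energy (harmonic, 1 atm) moves the first reaction's barrier by +12.7 kcal/mol and the second reaction's by +0.9 kcal/mol: the first reaction's step is the higher by 11.8 kcal/mol. The fifth kind of energy also has another standard state. At 298.15 K a move of the standard state from 1 atm to 1 M takes 1.9 kcal/mol (RT ln 24.46) off a free-energy barrier where two molecules become one saddle point, as in the first reaction; where one species goes in, as in the second reaction, it changes nothing. Where do the two barriers stand at the two ends of the series? By the computed numbers, the second reaction's barrier is the higher by 4.8 kcal/mol in electronic energy and the lower by 7.3 kcal/mol in free energy (low modes after Grimme, 1 M): the two have changed places. How does the step from enthalpy to free energy compare in other pairs of this kind? The step from enthalpy to free energy is the higher for the reaction from two molecules, as in 100 of 100 pairs of this kind. Two molecules that move and turn freely become one structure at the saddle point; motions of whole molecules become vibrations, entropy is lost, and at 298.15 K that loss raises the free-energy barrier.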